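What did the forecaster have to go on? Two drawn structures, the reactant `N[C:6](=O)[C:2](N)=[O:5]` and the product `N[C:6](=O)[O:5][C-:2]=[NH2+]`, and the list of bonds that change. It had no geometry, no bond order and no energy from any calculation.

What do the drawings say? In the reactant two amide carbons, C2 and C6, are bonded to each other, and each carries an amino group and a doubly bonded oxygen. O5 is the oxygen on C2. In the product C2-C6 is broken and O5-C6 is the new bond, so the carbamoyl group around C6 hangs on oxygen. C2 is drawn with a negative formal charge, its nitrogen with a positive one, and it keeps two neighbours only, O5, now singly bonded to it, and that nitrogen, now doubly bonded. The three reacting atoms, C2, O5 and C6, form a ring of three atoms at the transition state.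

How did the forecaster reason about the energy? It reasoned that nothing in the reactant pushes the carbamoyl group from carbon to oxygen. The forecaster thought that the product gives up a carbon-carbon bond and a carbonyl double bond for one carbon-oxygen single bond and a divalent carbon. It mistakenly expected the amino group on C2 to be the only support for that carbon, which also gets weaker lone-pair donation from O5. The product should therefore lie high above the reactant, in the forecaster's view. A large barrier was expected for a three-membered arrangement in which C6 would be bound to C2 and O5 at once.

How did it picture the saddle point? The forecaster argued that a strongly uphill step should have a late transition state. The new carbon-oxygen bond was expected to be largely formed there. The old carbon-carbon bond should, it reasoned, be stretched well beyond a normal single bond.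

The saddle point and the energies at B97-D3/def2-mSVP are those of the data set of Grambow, Pattanaik and Green: electronic energies in the gas phase, each side as the set optimised it. The set checked that the motion of the imaginary mode fits the bonds that change and reports no path followed down from the saddle point. Bond orders (Wiberg, IAO basis) and IAO charges are ours, at B3LYP-D3(BJ)/def2-SVP on the set's geometries, as is any energy named at that level.

Where does the new bond stand in length? The optimised saddle point has an O5-C6 distance of 1.64 Å at the transition state, set against an O5-C6 distance of 1.41 Å in the product. On this distance: the blind forecast of 1.75 Å for O5-C6 at the transition state came out 0.11 Å too long, which counts as a hit.

What of the bond that breaks? The calculation finds a C2-C6 distance of 1.55 Å in the reactant and a C2-C6 distance of 1.77 Å at the transition state. The forecast of 2.05 Å for C2-C6 came out 0.28 Å too long.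

How far have the bond orders changed? At the saddle point there is a bond order of 0.52 for O5-C6 and a bond order of 0.50 for C2-C6. The third edge of the ring shows a bond order of 1.37 for C2-O5. In shares of the change, O5-C6 stands at 54% of its change in bond order, and C2-C6 stands at 43% of its change in bond order. On average the two forming and breaking bonds stand at 49% of their change in bond order. As to where the saddle point lies, the blind forecast that the transition state would be late does not hold: the saddle point is central.

Where does the charge sit? The migrating carbon is C6 with a charge of 0.38 e in the reactant and C6 with a charge of 0.55 e at the transition state. The carbon it leaves is C2 with a charge of 0.38 e in the reactant and C2 with a charge of 0.14 e at the transition state.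

How high does the product lie? The two optimised sides give a reaction energy of 50.7 kcal/mol. The way back has a reverse barrier of 20.5 kcal/mol above the product.

How high is the barrier? A second look at the same geometries gives a barrier above the reactant at B3LYP-D3(BJ)/def2-SVP//B97-D3/def2-mSVP that comes to 76.0 kcal/mol. The data set itself has a barrier above the reactant that comes to 71.2 kcal/mol. Against that number, the blind forecast of 65.0 kcal/mol for the barrier came out 6.2 kcal/mol too low.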